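`CN(C)C(=O)c1cc[c:6]([N+:8]#[C-:3])cc1`

A: Look at the ring carbon C6 in `CN(C)C(=O)c1cc[c:6]([N+:8]#[C-:3])cc1>>CN(C)C(=O)c1cc[c:6]([C:3]#[N:8])cc1`. On the left it carries N8, which bears the formal positive charge and is triple-bonded to the terminal C3, with its formal negative charge. The dimethylamide group sits para to C6 on the same ring.

B: Which bonds have to change?

A: C6-C3 forms and C6-N8 breaks. C3 and N8 stay triple-bonded in both drawings, and the dimethylamide group stays as drawn.

B: What class of step is that?

A: As drawn, from left to right, this step is a rearrangement of an isocyanide to a nitrile.

B: What would one expect for the climb, from the structures alone?

A: The forecaster pictured a triangular saddle point with C6 partly bonded to both N8 and C3. It reasoned that a strong sigma bond to nitrogen must break while the new carbon-carbon bond is made in one three-centre shift. It assumed that no charge separation would develop beyond that of the reactant. The para dimethylamide group should lower the barrier relative to an unsubstituted aryl isocyanide, in the forecaster's view.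

B: And the energy between the two ends?

A: The forecaster reasoned that the nitrile would be considerably more stable, with its true carbon-nitrogen triple bond and normal carbon-carbon single bond. It expected the aryl group on carbon to add conjugative stabilization, and it thought that the amide would change this only marginally.

B: Then to the calculation. How high is the saddle point?

A: Energies are given in electronic energy at ωB97M-V/def2-TZVP//B3LYP-D3(BJ)/def2-SVP in the gas phase, unless something else is named, and a barrier is counted from the reactant at its lowest located minimum. The calculation arrives at a 37.3 kcal/mol barrier in electronic energy above the reactant at its lowest located minimum at ωB97M-V/def2-TZVP//B3LYP-D3(BJ)/def2-SVP in the gas phase. The blind forecast of 37.0 kcal/mol for the barrier in electronic energy above the reactant at its lowest located minimum at ωB97M-V/def2-TZVP//B3LYP-D3(BJ)/def2-SVP in the gas phase lies 0.3 kcal/mol under the calculated value and counts as a hit.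

B: And the two ends of the step?

A: The step comes out with a reaction energy of -19.5 kcal/mol in electronic energy between the separate, relaxed molecules of the two sides at ωB97M-V/def2-TZVP//B3LYP-D3(BJ)/def2-SVP in the gas phase. The blind forecast of -21.0 kcal/mol for the reaction energy in electronic energy between the separate, relaxed molecules of the two sides at ωB97M-V/def2-TZVP//B3LYP-D3(BJ)/def2-SVP in the gas phase lies 1.5 kcal/mol under the calculated value and counts as a hit.

B: Is there another place to start the count?

A: The minimum at the reactant end of the path is a starting point of its own, and from there the calculation has a 37.3 kcal/mol barrier in electronic energy above the minimum at the reactant end of the path at ωB97M-V/def2-TZVP//B3LYP-D3(BJ)/def2-SVP in the gas phase.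

B: What happens if the geometries stay and the method changes?

A: With the saddle point and the minima on both sides kept as optimised at B3LYP-D3(BJ)/def2-SVP, the barrier in electronic energy above the reactant at its lowest located minimum in the gas phase comes to 42.2 kcal/mol at B3LYP-D3(BJ)/def2-SVP, 37.5 kcal/mol at M06-2X/6-311+G(d,p), 38.0 kcal/mol at PBE0-D3(BJ)/def2-TZVP, 39.1 kcal/mol at ωB97X-D/def2-TZVP and 37.3 kcal/mol at ωB97M-V/def2-TZVP.

B: Take each against the level of the geometries.

A: The opening comparison runs like this: set against B3LYP-D3(BJ)/def2-SVP, M06-2X/6-311+G(d,p)//B3LYP-D3(BJ)/def2-SVP lowers the barrier, counted from the reactant at its lowest located minimum, by 4.7 kcal/mol, both in electronic energy in the gas phase. For the next functional, set against B3LYP-D3(BJ)/def2-SVP, PBE0-D3(BJ)/def2-TZVP//B3LYP-D3(BJ)/def2-SVP lowers the barrier, counted from the reactant at its lowest located minimum, by 4.2 kcal/mol, both in electronic energy in the gas phase. The remaining one completes the set: set against B3LYP-D3(BJ)/def2-SVP, ωB97X-D/def2-TZVP//B3LYP-D3(BJ)/def2-SVP lowers the barrier, counted from the reactant at its lowest located minimum, by 3.1 kcal/mol, both in electronic energy in the gas phase.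

B: And a continuum solvent on top?

A: Here the geometry's own level is the reference throughout: going from the gas phase to a conductor-like polarizable continuum model of acetonitrile at B3LYP-D3(BJ)/def2-SVP, in electronic energy, moves the barrier, counted from the reactant at its lowest located minimum, by 0.3 kcal/mol, which counts as about the same. Next, going from the gas phase to the SMD (solvation model based on density) continuum model of acetonitrile at B3LYP-D3(BJ)/def2-SVP, in electronic energy, moves the barrier, counted from the reactant at its lowest located minimum, by 0.5 kcal/mol, which counts as about the same. Turning to the second solvent, going from the gas phase to a conductor-like polarizable continuum model of toluene at B3LYP-D3(BJ)/def2-SVP, in electronic energy, moves the barrier, counted from the reactant at its lowest located minimum, by 0.2 kcal/mol, which counts as about the same. To close, going from the gas phase to the SMD (solvation model based on density) continuum model of toluene at B3LYP-D3(BJ)/def2-SVP, in electronic energy, moves the barrier, counted from the reactant at its lowest located minimum, by 0.3 kcal/mol, which counts as about the same.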